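The six-membered ring of the lactone `O=[C:3]1[CH2:1][CH:5]=[C:7](c2ncco2)[CH2:8][O:9]1` holds one oxygen, O9, between the carbonyl carbon C3 and the methylene carbon C8. A second methylene carbon, C1, stands on the other side of C3 and is joined to C5. An oxazole ring sits on C7, the alkene carbon bonded to both C5 and C8. Two ring bonds break in this step: C1-C3 and C8-O9. Carbon C3 leaves with both of its oxygens as carbon dioxide, and O9-C3 rises to a double bond. The chain C1, C5, C7, C8 remains as the diene `[CH2:1]=[CH:5][C:7](=[CH2:8])c1ncco1`, with the oxazole ring still on C7. In that chain, C1-C5 and C7-C8 rise to double bonds, and C5-C7 drops to a single bond.

How high is the saddle point of this change, what separates the two sides, and how far do these numbers differ from level to level? The saddle point and the minima on both sides were optimised at B3LYP-D3(BJ)/def2-SVP, and each further level is a single point on those structures. Here, the level is B3LYP-D3(BJ)/def2-SVP in the gas phase and the energies are given in electronic energy, unless something else is named; a barrier is counted from the reactant at its lowest located minimum. For the step, the calculation finds a barrier of 42.0 kcal/mol in electronic energy above the reactant at its lowest located minimum at B3LYP-D3(BJ)/def2-SVP in the gas phase. Between the two sides stands a reaction energy of 4.6 kcal/mol in electronic energy between the separate, relaxed molecules of the two sides at B3LYP-D3(BJ)/def2-SVP in the gas phase.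

The first change of level keeps the basis set and leaves out the dispersion term. The computed values are then a barrier of 42.7 kcal/mol in electronic energy above the reactant at its lowest located minimum at B3LYP/def2-SVP//B3LYP-D3(BJ)/def2-SVP in the gas phase. For the two sides, the figure is a reaction energy of 0.9 kcal/mol in electronic energy between the separate, relaxed molecules of the two sides at B3LYP/def2-SVP//B3LYP-D3(BJ)/def2-SVP in the gas phase. In terms of that one term, at B3LYP-D3(BJ)/def2-SVP, in electronic energy, the D3(BJ) dispersion term moves the barrier, counted from the reactant at its lowest located minimum, by 0.7 kcal/mol, which counts as about the same.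

The next level restores the dispersion term and changes the basis set. Its single points yield a barrier of 39.0 kcal/mol in electronic energy above the reactant at its lowest located minimum at B3LYP-D3(BJ)/def2-TZVP//B3LYP-D3(BJ)/def2-SVP in the gas phase. The two sides now stand at a reaction energy of -1.2 kcal/mol in electronic energy between the separate, relaxed molecules of the two sides at B3LYP-D3(BJ)/def2-TZVP//B3LYP-D3(BJ)/def2-SVP in the gas phase. Set against the level of the structures, going from B3LYP-D3(BJ)/def2-SVP to B3LYP-D3(BJ)/def2-TZVP//B3LYP-D3(BJ)/def2-SVP, in electronic energy in the gas phase, lowers the barrier, counted from the reactant at its lowest located minimum, by 3.0 kcal/mol.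

The last level keeps that basis set and changes the functional. The saddle point now comes out with a barrier of 46.9 kcal/mol in electronic energy above the reactant at its lowest located minimum at ωB97M-V/def2-TZVP//B3LYP-D3(BJ)/def2-SVP in the gas phase. For the two sides, the calculation arrives at a reaction energy of 4.2 kcal/mol in electronic energy between the separate, relaxed molecules of the two sides at ωB97M-V/def2-TZVP//B3LYP-D3(BJ)/def2-SVP in the gas phase. Finally, going from B3LYP-D3(BJ)/def2-SVP to ωB97M-V/def2-TZVP//B3LYP-D3(BJ)/def2-SVP, in electronic energy in the gas phase, raises the barrier, counted from the reactant at its lowest located minimum, by 4.9 kcal/mol.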